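As drawn in `C[C@H](c1ccc(F)cc1)[CH:8]=[O+:1][BH3-:5]>>C[C@H](c1ccc(F)cc1)[CH2:8][O:1][BH2:5]`, the reacting carbon C8 is a formyl carbon: it carries one hydrogen and stands on a saturated carbon that bears a methyl group, a hydrogen and a phenyl ring with fluorine in the para position. That neighbouring carbon is a stereocentre. The oxygen O1 is double-bonded to C8 and carries a formal positive charge; its second neighbour is the boron B5, which carries a formal negative charge and three hydrogens, H5 among them. The reactant is one molecule, the adduct of an aldehyde and borane, joined at B5-O1. The atoms H5, B5, O1 and C8 make up a chain, with B5 joined to O1 and O1 joined to C8, and the hydrogen passes from one end of that chain to the other: the B5-H5 bond breaks, the H5-C8 bond forms, and C8-O1 drops to a single bond. The product is an alkoxyborane, in which C8 now bears two hydrogens, the former H5 being the new one, and B5 bears two hydrogens and no formal charge, as does the oxygen O1 between them.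

A card (a summary in numbers, counted over reactions of one class) of this reaction's class rests on 37 reactions that we have computed ourselves; each is, as drawn, a hydride shift from boron to carbon in the Lewis adduct of a borane and a carbonyl compound; they all start from the adduct of an aldehyde whose formyl group stands on a saturated carbon, and borane or dimethylborane, and have their barrier counted from that adduct, not from the free reactants. At ωB97M-V/def2-TZVP//B3LYP-D3(BJ)/def2-SVP in the gas phase, all energies are electronic; a barrier counts from the minimum at the reactant end of the path. Half of the card's barriers lie under 13.3 kcal/mol, half over it; the middle eight tenths reach from 11.0 kcal/mol to 14.1 kcal/mol. The card checks itself: one member is left out and estimated by the median of the rest, and so each in turn; the mean miss is 0.9 kcal/mol, and for 86% of the members the estimate comes within two kcal/mol. Without this reaction in the count the card's median, its estimate, is 13.3 kcal/mol. This reaction's own calculation finds a barrier of 13.6 kcal/mol. Against the card's middle eight tenths this barrier lies inside the span. At 0.3 kcal/mol too low, the estimate's miss is smaller than the card's mean error of 0.9 kcal/mol. At the saddle point, H5-C8 measures 1.94 Å to 2.12 Å in eight of ten of the card's reactions, 2.07 Å by the card's estimate and 2.09 Å in the calculation; B5-H5 measures 1.24 Å to 1.26 Å in eight of ten of the card's reactions, 1.24 Å by the card's estimate and 1.24 Å in the calculation.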